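`COC[C:1](=[O:2])[CH2:3][Si:6](C)(C)C`

The reacting atoms of this molecule form a short chain. C1 is a carbonyl carbon, doubly bonded to O2, and it carries a methoxymethyl group on one side and the methylene carbon C3 on the other. C3 in turn holds Si6, and Si6 bears three methyl groups. Two carbon atoms therefore separate the silicon from the carbonyl oxygen. The step as drawn is `COC[C:1](=[O:2])[CH2:3][Si:6](C)(C)C>>COC[C:1]([O:2][Si:6](C)(C)C)=[CH2:3]`. As drawn, from left to right, this step is a 1,3-shift of a silyl group from carbon to oxygen. Reading the two sides against each other, Si6-O2 forms, Si6-C3 breaks, C3-C1 rises to a double bond and C1-O2 drops to a single bond. The methoxymethyl group and the three methyl groups on silicon remain attached throughout.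

How high is the saddle point between these two structures? From which point on the energy surface is that height counted, and how does the figure change when the energy of the same structures is evaluated by other methods?

For the figures that follow, barriers are counted from the reactant at its lowest located minimum; unless something else is named they are given in electronic energy, in the gas phase, at ωB97M-V/def2-TZVP//B3LYP-D3(BJ)/def2-SVP. For this silyl shift, the calculation finds a barrier in electronic energy above the reactant at its lowest located minimum at ωB97M-V/def2-TZVP//B3LYP-D3(BJ)/def2-SVP in the gas phase that comes to 31.8 kcal/mol.

The count can also begin elsewhere. The path has a minimum at its reactant end, and that minimum is a starting point of its own. The same saddle point then carries a barrier in electronic energy above the minimum at the reactant end of the path at ωB97M-V/def2-TZVP//B3LYP-D3(BJ)/def2-SVP in the gas phase that comes to 31.0 kcal/mol.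

Next comes the level of theory, with the structures held fixed. What does each level give for them? The barrier in electronic energy above the reactant at its lowest located minimum in the gas phase, always with the saddle point and the minima on both sides as optimised at B3LYP-D3(BJ)/def2-SVP, comes to 35.8 kcal/mol at B3LYP-D3(BJ)/def2-SVP, 34.1 kcal/mol at B3LYP-D3(BJ)/def2-TZVP, 34.6 kcal/mol at PBE0-D3(BJ)/def2-SVP and 31.8 kcal/mol at ωB97M-V/def2-TZVP. Each of two levels can also be set against the level of the geometry itself. Going from B3LYP-D3(BJ)/def2-SVP to B3LYP-D3(BJ)/def2-TZVP//B3LYP-D3(BJ)/def2-SVP, in electronic energy in the gas phase, lowers the barrier, counted from the reactant at its lowest located minimum, by 1.7 kcal/mol. Likewise, going from B3LYP-D3(BJ)/def2-SVP to PBE0-D3(BJ)/def2-SVP//B3LYP-D3(BJ)/def2-SVP, in electronic energy in the gas phase, lowers the barrier, counted from the reactant at its lowest located minimum, by 1.2 kcal/mol.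

Where, then, does the step lead? The step has a reaction energy in electronic energy between the minima at the two ends of the path at B3LYP-D3(BJ)/def2-SVP in the gas phase that comes to -7.5 kcal/mol. It also has a reaction energy in electronic energy between the minima at the two ends of the path at ωB97M-V/def2-TZVP//B3LYP-D3(BJ)/def2-SVP in the gas phase that comes to -9.6 kcal/mol.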